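Student: Which bonds have to be made and broken in `C[Si](C)(C)C[C@H:6]1[C:2](=O)[CH:3]=[C:7]1Cl>>C[Si](C)(C)C/[CH:6]=[C:7](\Cl)[CH:3]=[C:2]=O`?

Tutor: Start with C2-C6, the one bond that breaks, and with C2-C3 and C7-C6, which each rise to a double bond. As drawn, from left to right, this step is an electrocyclic ring opening of a cyclobutenone to a vinylketene. The reactant `C[Si](C)(C)C[C@H:6]1[C:2](=O)[CH:3]=[C:7]1Cl` is a four-membered ring of carbon atoms holding a ketone carbonyl and a ring double bond. In that ring, C2 is the carbonyl carbon, bonded to its oxygen, to C3 and to C6. C3 carries one hydrogen and is double-bonded to C7, which bears the chlorine and is bonded to C6. C6 bears one hydrogen and the trimethylsilylmethyl group, and it is the stereocentre of the drawn reactant. The product `C[Si](C)(C)C/[CH:6]=[C:7](\Cl)[CH:3]=[C:2]=O` is an open chain. C2 now ends that chain as the central carbon of the ketene unit, double-bonded to its oxygen and to C3. C3-C7 drops to a single bond, and it links the ketene unit to the alkene. Across the new double bond C7-C6, the product is drawn with the chlorine and the trimethylsilylmethyl group cis to each other.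

Each reaction energy is taken between the reactant and the product, each at its lowest located minimum; the geometries come from B3LYP-D3(BJ)/def2-SVP and stay the same at both levels; electronic energies in the gas phase are used throughout. The reaction energy of this step is -5.0 kcal/mol at B3LYP-D3(BJ)/def2-SVP, -2.6 kcal/mol at ωB97M-V/def2-TZVP: a shift of +2.4 kcal/mol. Over 919 counted steps of this class, the shift has its median at +2.6 kcal/mol; +1.2 kcal/mol to +4.1 kcal/mol holds eight of ten; among those counted, this step lies inside that span. As to a further step of the class, the reaction energy at ωB97M-V/def2-TZVP is estimated as the one at B3LYP-D3(BJ)/def2-SVP plus 2.6 kcal/mol; 1.5 kcal/mol is the margin, as far as that span reaches from the median; such a margin covers the move from one level to the other and says nothing of the error left at the second. On this step: -5.0 kcal/mol plus 2.6 kcal/mol gives -2.4 kcal/mol; at ωB97M-V/def2-TZVP the calculation gives -2.6 kcal/mol, a gap of 0.2 kcal/mol, inside the margin.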